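`C[C:7](=[O:8])[C@H:1](C(F)(F)F)[SiH:4](C)C>>C/[C:7]([O:8][SiH:4](C)C)=[CH:1]\C(F)(F)F`

`C[C:7](=[O:8])[C@H:1](c1ccccn1)[SiH:4](C)C>>C/[C:7]([O:8][SiH:4](C)C)=[CH:1]\c1ccccn1`

The pair shown is made of two reactions of a single class: from left to right as drawn, a 1,3-shift of a silyl group from carbon to oxygen each time.

One swap separates the two reactions: the group on C1. In the trifluoromethyl member, C1 bears a carbon carrying three fluorines; in the 2-pyridyl member, it bears a ring carbon of a six-membered ring, and that ring carbon is bonded directly to the ring nitrogen. Left-hand side, both members: one molecule, a ketone. C7 has a methyl group and a double bond to O8, and it is joined to C1, which holds a hydrogen, the varied group and Si4. Si4 has a hydrogen and two methyl groups of its own. Right-hand side, both members: again one molecule, with Si4 now on O8. New on this side is the Si4-O8 bond; the Si4-C1 bond is gone. C1-C7 rises to a double bond and C7-O8 drops to a single bond. Placement of the varied group, left and right: directly on C1, an atom whose bonds change, in both members. On the left its neighbours on C1 include Si4; on the right C1 is doubly bonded to C7.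

Neither the level nor the medium changes: each number is a reaction energy at B3LYP-D3(BJ)/def2-SVP in the gas phase; a reaction energy is, for both members, the difference between the reactant and the product, each at its lowest located minimum, left-hand side subtracted from right-hand side; a difference of 1.0 kcal/mol or less is too close to call; above that, the lower reaction energy is the more negative or less positive one; reactants and products keep the structures optimised at B3LYP-D3(BJ)/def2-SVP, where their harmonic frequencies are computed as well; a molecule's zero-point-corrected energy takes in, beside the electronic energy, the energy that its harmonic vibrations keep at absolute zero.

The reaction energies in electronic energy are -7.0 kcal/mol (the trifluoromethyl member) and -9.7 kcal/mol (the 2-pyridyl member), so that the 2-pyridyl member lies 2.7 kcal/mol lower.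

The trifluoromethyl member's reaction energy in the zero-point-corrected energy amounts to -7.2 kcal/mol, the 2-pyridyl member's to -9.5 kcal/mol: a difference of 2.3 kcal/mol, and the 2-pyridyl member lies lower.

The difference, the 2-pyridyl member's reaction energy less the trifluoromethyl member's, is itself a reaction energy: that of a formal exchange, the 2-pyridyl member's reaction run forwards and the trifluoromethyl member's run backwards.

As the kind of energy changes, the trifluoromethyl member's reaction energy shifts by -0.2 kcal/mol, the 2-pyridyl member's by +0.2 kcal/mol; that takes the difference from -2.7 kcal/mol to -2.3 kcal/mol: a change of 0.4 kcal/mol.

From 185 reactions of this class 196 pairs were formed and counted: a pair's difference changes by a median of 0.2 kcal/mol, against 0.2 kcal/mol for a reaction energy alone, both as sizes; in eight pairs out of ten the change is 0.4 kcal/mol or less; a lower member is named in electronic energy in 145 pairs; in the zero-point-corrected energy that member stays lower in 143, gives way in none, and the call is too close in 2; that count includes this pair.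

Looking ahead to the next pair of this class, take the difference in the zero-point-corrected energy to be its value in electronic energy: within 0.4 kcal/mol of that value eight times out of ten; in 143 of the 145 ranked pairs the lower member stays the same; single reaction energies are shifted no more than differences in this class: 0.2 kcal/mol against 0.2 kcal/mol in the median; agreement between the two settings is counted; the accuracy of the harmonic treatment is a separate matter.

This pair: a change of 0.4 kcal/mol in the difference, within the 0.4 kcal/mol that covers eight pairs in ten; the 2-pyridyl member stays the lower member, in electronic energy and in the zero-point-corrected energy.

How often such an estimate holds was counted on some computed cases of the class; for further cases it may hold less often.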